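In `C[C:5](O)=[O:6].C[CH2:7][N:9]=O>>C[C:5](O)([O:6][CH2:7]C)[N:9]=O`, two bonds have to be made, N9-C5 and C7-O6, and one has to be broken, C7-N9. A class means here the same pattern of bonds that form, break or change their order, between the same elements; its members are steps of two public data sets, computed anew.

C5-O6 drops to a single bond. The first reactant is acetic acid: its carboxyl carbon C5 carries a methyl group and a hydroxyl group and is doubly bonded to the carbonyl oxygen O6. The second reactant is nitrosoethane, an ethyl group joined to a nitroso group. C7 is the methylene carbon of that ethyl group; it carries a methyl group and two hydrogens, and its remaining bond goes to N9. N9 is the nitroso nitrogen, singly bonded to C7 and doubly bonded to its own oxygen. Neither reactant bears a formal charge. C7-N9 is the one link between the ethyl group and the nitroso group, so the second reactant comes apart at that bond and its two parts are taken up by the two ends of the carbonyl group of the first: the nitrogen N9 goes to the carbon C5, and the methylene carbon C7 goes to the oxygen O6. At the saddle point, the reacting atoms C5, O6, C7 and N9 form a ring of four atoms. The methyl and hydroxyl groups on C5 and both hydrogens on C7 stay where they are drawn, and no hydrogen passes between the molecules. In the product, C5 bears four single bonds, to the methyl group, the hydroxyl group, O6 and N9; O6 now carries the ethyl group, and N9 retains its double bond to oxygen.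

Counted from the separated molecules: electronic energies, gas phase, geometries from B3LYP-D3(BJ)/def2-SVP throughout. This step's barrier is 61.4 kcal/mol at B3LYP/def2-SVP and 56.1 kcal/mol at B3LYP-D3(BJ)/def2-SVP: it moves by -5.3 kcal/mol. Among the 121 steps of its class computed alike the median move is -5.4 kcal/mol; between -7.3 kcal/mol and -4.1 kcal/mol lie eight of ten: this step lies inside that span. For a next step of this class computed alike: add the class's median to the barrier at B3LYP/def2-SVP and allow for 1.9 kcal/mol: in eight of ten or more of these steps the sum lay that near the barrier at B3LYP-D3(BJ)/def2-SVP. For this step the sum is 56.0 kcal/mol and the barrier at B3LYP-D3(BJ)/def2-SVP 56.1 kcal/mol: 0.1 kcal/mol apart, within the allowance; taken as it is, the barrier at B3LYP/def2-SVP misses that at B3LYP-D3(BJ)/def2-SVP by 5.3 kcal/mol; this step is one of the 121 steps counted.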